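Student: Given `C[C:6](C)=[N+:8]=[N-:4].CC(C)OC[C:3]#[CH:9]>>CC(C)OC[C:3]1=[CH:9][N:4]=[N:8][C:6]1(C)C`, how high is the barrier, and what does the transition state look like?

Tutor: The forecaster reasoned that only pi bonds would be redistributed here, so the step should be strongly exothermic and its transition state should sit early. Keep that thought in mind while we read the drawing slowly. The step drawn here, read from left to right, is a 1,3-dipolar cycloaddition of a diazo compound to an alkyne. Partner A is `C[C:6](C)=[N+:8]=[N-:4]`, which bears N4, C6 and N8, and partner B is `[CH:9]#[C:3]COC(C)C`, which bears C3 and C9.

Read partner A from end to end. C6 bears two methyl groups and is drawn with a double bond to N8, which carries the formal positive charge, and N8 is joined by a double bond to N4, which carries the formal negative charge. Now read partner B. C3 and C9 are joined by a triple bond, C9 carries a hydrogen, and C3 carries a methylene group linked through oxygen to an isopropyl group. Two bonds form, C6-C3 and N4-C9, and they close a ring of five atoms: C3, C9, N4, N8 and C6. In the drawn product C6-N8 drops to a single bond, and C3-C9 drops to a double bond.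

With that picture, the forecaster went on to the frontier orbitals. The forecaster reasoned that the two methyl groups would raise the filled frontier orbital of partner A and would make C6 markedly nucleophilic. The forecaster assumed that the substituent on partner B would be almost neutral electronically, so the main interaction should run from the filled orbital of partner A to the empty orbital of partner B. That interaction was expected to centre on C6 attacking C3, so C6-C3 should be the shorter of the two forming bonds at the transition state, and N4-C9 should be the longer. The forecaster thought the groups on C6 and C3 would keep C6-C3 from becoming very short. The forecaster concluded that the gain in nucleophilicity at C6 would outweigh that cost in the barrier.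

Now let us open the calculation, starting with the geometry. The saddle point on this path has a single imaginary frequency of 420i cm-1. Take the carbon-carbon contact: the optimised structure has a C6-C3 distance of 2.33 Å at the transition state. The forecast of 2.30 Å for C6-C3 is 0.03 Å shorter than the calculated value and counts as a hit. Turn to the contact at nitrogen: the same structure has an N4-C9 distance of 2.27 Å. The forecast of 2.45 Å for N4-C9 is 0.18 Å longer than the calculated value. The guess that C6-C3 would be the shorter of the two forming bonds does not hold. For comparison, the finished ring shows a C6-C3 distance of 1.51 Å at the product end of the path and an N4-C9 distance of 1.43 Å.

Distances alone leave open how much bonding is present, so we need a second measure. By bond order is meant the Wiberg bond order in the IAO basis, by charge the IAO charge, at B3LYP-D3(BJ)/def2-SVP. The bond order of C6-C3 at the transition state, 0.27, and that of N4-C9, 0.27, are about the same. Inside the partners, the saddle point has C6-N8 with a bond order of 1.29 at the transition state, C3-C9 with a bond order of 2.56 and N8-N4 with a bond order of 2.27. Measured against the ring, C6-C3 has covered 27% of the way to its product bond order, and N4-C9 has covered 24% of the way to its product bond order. The two forming bonds have made 25% of their change in bond order on average. The blind forecast that the transition state would be early holds: the saddle point is early.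

That leaves the energies, and one convention comes with them. The level is ωB97M-V/def2-TZVP//B3LYP-D3(BJ)/def2-SVP in the gas phase, the energies are given in electronic energy and a barrier is counted from the complex of the two partners, unless something else is named. Across the whole step the calculation has a reaction energy that comes to -57.5 kcal/mol in electronic energy between the minima at the two ends of the path at ωB97M-V/def2-TZVP//B3LYP-D3(BJ)/def2-SVP in the gas phase. Reaching the saddle point costs each partner energy: the electronic distortion energy of partner B at B3LYP-D3(BJ)/def2-SVP in the gas phase, 9.1 kcal/mol, is smaller than that of partner A, 15.5 kcal/mol. Next comes an electronic interaction energy of -15.3 kcal/mol between the two distorted partners at the transition state at B3LYP-D3(BJ)/def2-SVP in the gas phase.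

Now back to your question: how high is the climb?

Level after level on the same structures (the saddle point and the minima on both sides, from B3LYP-D3(BJ)/def2-SVP), the barrier in electronic energy above the complex of the two partners in the gas phase reads 14.0 kcal/mol at B3LYP-D3(BJ)/def2-SVP, 15.3 kcal/mol at M06-2X/6-31G(d), 13.6 kcal/mol at PBE0-D3(BJ)/def2-TZVP, 16.5 kcal/mol at ωB97X-D/def2-SVP and 15.7 kcal/mol at ωB97M-V/def2-TZVP. The blind forecast of 13.0 kcal/mol for the barrier in electronic energy above the complex of the two partners at ωB97M-V/def2-TZVP//B3LYP-D3(BJ)/def2-SVP in the gas phase lies 2.7 kcal/mol under the calculated value.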